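The groups come off the drawing. In `CC(=O)[N-:3]/[N+:2](C)=[N:9]/C` the three nitrogens run N3, N2, N9. N3 carries the acetyl group and the formal negative charge. N2 in the middle carries a methyl group and the formal positive charge. N9 at the far end carries the other methyl group and is drawn double to N2. In the alkyne `FC[C:4]#[CH:8]`, C4 bears the fluoromethyl group and C8 bears a bare hydrogen.

The two ends of the nitrogen chain can meet the two ends of the alkyne in two ways, and two bonds form on each path. Path 2 is drawn as `CC(=O)[N-:3]/[N+:2](C)=[N:9]/C.FC[C:4]#[CH:8]>>CC(=O)[N:3]1[N:2](C)[N:9](C)[C:4](CF)=[CH:8]1`, with new bonds N9-C4 and N3-C8. Path 1 is drawn as `CC(=O)[N-:3]/[N+:2](C)=[N:9]/C.FC[C:4]#[CH:8]>>CC(=O)[N:3]1[N:2](C)[N:9](C)[CH:8]=[C:4]1CF`, with new bonds N9-C8 and N3-C4. Both products have a ring of five atoms: N3, N2, N9 and the two alkyne carbons. In both rings N9-N2 drops to a single bond, and C4-C8, a triple bond in the alkyne, is drawn double. The substituents stay where they were, so the products differ in one placement. In the path 2 product the fluoromethyl carbon is bonded to N9, and in the path 1 product it is bonded to N3, the acetyl nitrogen.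

Now the regiochemistry, from the structures alone. The forecaster reasoned that the acetyl group would draw the negative charge into the carbonyl and make N3 the poorer nucleophile. N9 should keep the larger share of the donor orbital. The forecaster thought that the inductive pull of the fluoromethyl group would give C8 the larger acceptor coefficient. The forecaster judged that C8 would also be the more accessible carbon. The forecaster assumed that donation from the nitrogen chain into the alkyne would dominate. The strongest first contact should be N9 reaching C8, the pairing of path 1. The forecaster judged that this electronic match would outweigh the contact between the acetyl and fluoromethyl groups at the N3-C4 end. The forecaster expected that path 1 would have the lower barrier and guessed a gap between the two.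

Energies are given in electronic energy at ωB97M-V/def2-TZVP//B3LYP-D3(BJ)/def2-SVP in the gas phase, unless something else is named, and a barrier is counted from the separated molecules. On the ordering of the two barriers, the blind forecast that path 1 would have the lower barrier holds: the barrier in electronic energy above the separated molecules at ωB97M-V/def2-TZVP//B3LYP-D3(BJ)/def2-SVP in the gas phase on path 1, 7.7 kcal/mol, is lower than that on path 2, 10.5 kcal/mol. The blind forecast of 2.0 kcal/mol for the gap by which path 1 would lie below the other, both barriers taken in electronic energy above the separated molecules at ωB97M-V/def2-TZVP//B3LYP-D3(BJ)/def2-SVP in the gas phase, came out 0.8 kcal/mol too small, which counts as a hit.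

Next, the forming bonds at each saddle point. By bond order is meant the Wiberg bond order in the IAO basis, at B3LYP-D3(BJ)/def2-SVP. N9-C4 stands at 27% of its change in bond order at the transition state of path 2, and N3-C8 stands at 32% of its change in bond order. For the other pairing, N9-C8 stands at 32% of its change in bond order at the transition state of path 1, and N3-C4 stands at 25% of its change in bond order. Setting the two structures side by side, the two paths are about the same in the mean share of their change in bond order that the two forming bonds have made and the synchronicity, all at the transition state. The transition state is early in both paths.

Back to the energies, as a single figure for the fork: the barrier in electronic energy above the separated molecules at ωB97M-V/def2-TZVP//B3LYP-D3(BJ)/def2-SVP in the gas phase of path 2 lies 2.8 kcal/mol above that of path 1. Path 1 is favoured over path 2, of the paths computed.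

What about the two ring products? The reaction energy in electronic energy between the separate, relaxed molecules of the two sides at ωB97M-V/def2-TZVP//B3LYP-D3(BJ)/def2-SVP in the gas phase on path 1, -67.3 kcal/mol, and that on path 2, -67.2 kcal/mol, are about the same. A second pair of barriers belongs to the same structures: the barrier in electronic energy above the separated molecules at B3LYP-D3(BJ)/def2-SVP in the gas phase on path 1, 1.6 kcal/mol, is lower than that on path 2, 5.0 kcal/mol.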